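The forecaster could see two drawn molecules, the product, and the list of bonds that change. It could see no energy, no distance and no geometry of the saddle point. In full the step is `N[CH:2]=[CH2:1].N[C:7](=[O:8])[CH3:5]>>N[C:7]([O:8][CH:2](N)[CH3:1])=[CH2:5]`, and partner A is `[CH3:5][C:7](N)=[O:8]`, which bears C5, C7, O8 and H5, and partner B is `[CH2:1]=[CH:2]N`, which bears C1 and C2.

What has to happen can be read off the drawing. C5-H5 breaks and C1-H5 forms, which carries the hydrogen from the methyl group to the terminal carbon of the alkene. C2-O8 forms as a new bond between the carbonyl oxygen and the carbon that bears the amino group. The reacting atoms close a ring of six.

Where along the path would the saddle point lie? The forecaster expected the step to cost energy, since it thought that turning the amide into its enol-like form would be expensive. The forecaster reasoned that a strong bond from carbon to hydrogen on a plain methyl group would also have to give way. From both it concluded that the transition state should be late.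

What would the distances be? The forecaster expected the hydrogen transfer to run ahead of the closure at oxygen. It guessed that C5-H5 would be stretched beyond its normal length, and that C2-O8 would still be somewhat longer than a single bond.

How high would the barrier be? The forecaster argued that a shift of this kind in the gas phase would find no special help from charge stabilisation, and it expected a high barrier.

Now the geometry of the calculation. The saddle point shows 1.23 Å for C1-H5 and 2.24 Å for C2-O8 and 1.69 Å for C5-H5 at the transition state. For reference, the hydrogen starts from a C5-H5 distance of 1.10 Å at the reactant end of the path, and the closed bond to oxygen ends as a C2-O8 distance of 1.47 Å at the product end of the path.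

How far has each bond gone? Here by bond order is meant the Wiberg bond order in the IAO basis, at B3LYP-D3(BJ)/def2-SVP. By that count C5-H5 stands at 74% of its change in bond order at the transition state, while C2-O8 stands at 25% of its change in bond order. As for the sequence, along the path C5-H5 changes before C2-O8. On average the three forming and breaking bonds stand at 56% of their change in bond order at the transition state.

Then the energy. As a convention, what follows is electronic energy at M06-2X/def2-TZVP on geometries from B3LYP-D3(BJ)/def2-SVP in the gas phase wherever nothing else is named, with each barrier counted from the complex of the two partners. The calculation gives a barrier of 44.4 kcal/mol in electronic energy above the complex of the two partners at M06-2X/def2-TZVP//B3LYP-D3(BJ)/def2-SVP in the gas phase. For the whole step it gives a reaction energy of 11.2 kcal/mol in electronic energy between the minima at the two ends of the path at M06-2X/def2-TZVP//B3LYP-D3(BJ)/def2-SVP in the gas phase.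

The verdicts come guess by guess. On the bond to oxygen, the blind forecast of 1.85 Å for C2-O8 at the transition state came out 0.39 Å too short. On the bond that gives up the hydrogen, the forecast of 1.45 Å for C5-H5 came out 0.24 Å too short. On the place of the saddle point, the blind forecast that the transition state would be late does not hold: the saddle point is central. On the height, the blind forecast of 36.0 kcal/mol for the barrier in electronic energy above the complex of the two partners at M06-2X/def2-TZVP//B3LYP-D3(BJ)/def2-SVP in the gas phase came out 8.4 kcal/mol too low.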